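`O=[C:7]=[C:2](Cl)Cl.CCC(=O)C(C)(C)[C:4]#[CH:5]`

Two chlorine atoms sit on C2 of the ketene `O=[C:7]=[C:2](Cl)Cl`, whose other reacting atom, C7, is the carbon double-bonded to oxygen. The alkyne `CCC(=O)C(C)(C)[C:4]#[CH:5]` has two ends of different kinds: C5 is a terminal carbon bearing one hydrogen, and C4 is attached to a quaternary carbon that carries two methyl groups and an ethyl ketone group. The product side holds one molecule, `CCC(=O)C(C)(C)[C:4]1=[CH:5][C:2](Cl)(Cl)[C:7]1=O`, with a four-membered ring of carbon atoms. As drawn, from left to right, this step is a [2+2] cycloaddition of a ketene with an alkyne to a cyclobutenone. Two bonds are new on the product side, and they pair the ends of the two molecules in one particular way. C2-C5 forms between the carbon with the two chlorine atoms and the terminal alkyne carbon. C7-C4 forms between the central carbon of the ketene and the alkyne carbon attached to the quaternary centre. No bond is drawn as breaking. C2-C7 drops to a single bond, and C7 is now a ring carbonyl carbon. C4-C5 drops to a double bond, the alkene of the ring. The alkene carbon C4 carries the quaternary substituent beside the ring carbonyl, and the alkene carbon C5, with its hydrogen, stands beside the two chlorine atoms. Geometries, harmonic frequencies and energies are all computed at B3LYP-D3(BJ)/def2-SVP in the gas phase; each reaction energy is the difference between the separate, relaxed molecules of the two sides: what the product side has, less what the reactant side has; the class is one in which two molecules become one; each species counts as an ideal gas at 1 atm, 298.15 K; what is called the entropy term is minus the temperature times the change of entropy: plus where entropy is lost, minus where it is gained. In electronic energy the reaction energy is -58.8 kcal/mol, in free energy -42.8 kcal/mol: this step's correction comes to +16.0 kcal/mol. The entropy term alone comes to +13.4 kcal/mol: the product is one molecule where two moved and turned freely, and that motion is now vibration; zero-point energy and thermal enthalpy make up the other +2.6 kcal/mol of the correction. Across all classes, over 30,148 computed steps in which two molecules become one (none larger than 28 non-hydrogen atoms), the middle one of the corrections is +18.1 kcal/mol; four in five stay between +16.0 kcal/mol and +19.8 kcal/mol; without a class to go by, the rule by the count of molecules gives the estimate: the electronic reaction energy plus 18.1 kcal/mol, with a margin of 2.1 kcal/mol. That margin comes from the classes counted, most of them cycloadditions, and does not hold for every class: many steps that join two molecules add only about 15 kcal/mol. For the 108 steps counted in this class alone the correction has a median of +16.4 kcal/mol and spans +15.1 kcal/mol to +18.1 kcal/mol in four cases of five; this step lies inside that range. For a further step of the class: add 16.4 kcal/mol to its electronic reaction energy to obtain the one in free energy; margin 1.7 kcal/mol, that range's farthest reach from its median, which covers at least four in five of the counted steps; the two margins come from how far the corrections scatter; the error of the level itself is in neither. On this step, by the count of molecules alone, -58.8 kcal/mol plus 18.1 kcal/mol gives -40.7 kcal/mol, which lies 2.1 kcal/mol from the computed -42.8 kcal/mol: inside the count's margin of 2.1 kcal/mol. With the class known, -58.8 kcal/mol plus 16.4 kcal/mol comes to -42.4 kcal/mol, which leaves 0.4 kcal/mol to the computed -42.8 kcal/mol, inside the class's margin of 1.7 kcal/mol; of the two the class's rule lands nearer.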